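`N[O:3][C:8](=O)[N:5]=[CH2:4]` is the starting structure of the first reaction, a single molecule. `O[CH:9]=[CH2:10]` and `[O:13]=[NH+:6][O-:1]` are the starting structures of the second reaction, two separate molecules.

Reading along the chain of the lone molecule: an amino group sits on O3, O3 sits on the carbonyl carbon C8, C8 also holds N5, and N5 carries a double bond to the methylene end C4. So C8 has three neighbours: O3, N5 and the carbonyl oxygen, which bears no label. The nitrogen of the amino group bears no label either, and it stays on O3 from start to end. There is no ring in this molecule and no formal charge on any atom.

In the pair, one partner is a two-carbon alkene with a hydroxyl group on C9. C9 and C10 share the double bond, and C10 is a methylene end. The other partner is a chain of three heavy atoms with N6 in the middle. O13 is double-bonded to N6, N6 bears one hydrogen and a positive formal charge, and O1 is single-bonded to N6 and bears a negative formal charge. The two charges sit on neighbouring atoms, and the molecule as a whole is neutral.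

The lone molecule ends as `N[O:3][CH2:4][N:5]=[C:8]=O`. The oxygen that sat on C8 now sits on C4, and it takes its amino group along. The chain now runs amino group, O3, C4, N5, C8, carbonyl oxygen. C4-O3 forms. C8-O3 breaks. C4-N5 drops to a single bond, and C8-N5 rises to a double bond. C4 is no longer a chain end: it is a methylene between O3 and N5. C8 now has only two neighbours, with a double bond to each, and that run of two double bonds in a row is what is new. The atoms are the same ones, so one molecule goes in and one isomer comes out. In the transition state the reacting atoms form a ring of four atoms: O3, C4, N5 and C8. The drawn product is an open chain again.

The pair ends as `O[CH:9]1[O:1][NH:6][O:13][CH2:10]1`, one neutral molecule. Its ring has five members, running C9, O1, N6, O13, C10 and back to C9. C10-O13 forms and C9-O1 forms, so two bonds form and none breaks. C9-C10 drops to a single bond, and N6-O13 drops to a single bond. So the hydroxyl-bearing carbon ends up on the oxygen that carried the negative charge, and the methylene carbon on the oxygen that carried the double bond. The hydroxyl group stays on C9, N6 keeps its hydrogen, and both formal charges are gone. The transition state has its reacting atoms in a ring of five atoms.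

Now the two side by side, read off the drawings. They share no molecule. Each makes new carbon-oxygen bonds: one in the shift, two in the ring closure. Each gives up a double bond at its methylene carbon: carbon to nitrogen in the shift, carbon to carbon in the ring closure. Each has a ring of reacting atoms at its transition state. There the likeness stops, and the list of differences is long. The shift breaks a bond outright, while the ring closure breaks none. The ring of the closure stays in the product, while the ring of the shift is gone at the end. The pair starts with formal charges, while the lone molecule has none at either end. The shift keeps its chain of atoms and reorders it, while the closure joins two chains at both of their ends.

Counting molecules, two molecules go into the second reaction, one into the first reaction; in neither is a hydrogen among the atoms whose bonds form or break.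

The first reaction's barriers are counted from the minimum at the reactant end of the path, the second's from the separated molecules; all stand at ωB97M-V/def2-TZVP on geometries from B3LYP-D3(BJ)/def2-SVP in the gas phase. Temperature 298.15 K; zero-point and thermal terms from a frequency calculation at B3LYP-D3(BJ)/def2-SVP.

Taken one at a time: the molecule that moves its oxygen between two carbons, then the pair that closes a ring.

For the first reaction, in kcal/mol: 44.3 in electronic energy, 43.1 with zero-point energy, 42.8 as an enthalpy, 43.9 as a free energy (harmonic, 1 atm), 43.6 as a free energy (low modes after Grimme, 1 M).

For the second reaction, in kcal/mol: 30.4 in electronic energy, 31.9 with zero-point energy, 30.8 as an enthalpy, 43.4 as a free energy (harmonic, 1 atm), 41.5 as a free energy (low modes after Grimme, 1 M).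

From 1 atm to 1 M: the second reaction's free-energy barrier, in which two molecules become one saddle point, falls by 1.9 kcal/mol at 298.15 K (RT ln 24.46); the first reaction's, in which one species goes in, stays as it is. What is left of the last step once the standard state is set aside, -0.3 in the first reaction and 0.0 kcal/mol in the second, is the low modes' treatment after Grimme.

Setting the oxygen shift beside the ring closure, adding zero-point energy moves the first reaction's barrier by -1.2 and the second reaction's by +1.5 kcal/mol: the first reaction's step is the lower by 2.7 kcal/mol.

Back at the two starting drawings, one chain and one pair, in electronic energy the first reaction's barrier is the higher by 13.9 kcal/mol, in free energy (low modes after Grimme, 1 M) by 2.1 kcal/mol: the gap has shrunk by 11.8 kcal/mol.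

One reaction keeps a single molecule from start to end, and the other joins two molecules into one ring.

Zero-point energy changes the first reaction's barrier less the second's by -2.7, the step to enthalpy by +0.8, the step to free energy by -11.5 and the last step by +1.6 kcal/mol: -11.8 kcal/mol in all, from +13.9 kcal/mol in electronic energy to +2.1 kcal/mol in free energy (low modes after Grimme, 1 M); a plus raises the first reaction's barrier against the second's.

Of the four steps the step to free energy moves the gap most; the parts of the step to free energy and of the last step have opposite signs.

For the chain that stays one molecule and the pair that becomes one, from enthalpy to free energy (harmonic, 1 atm) the second reaction's barrier shifts by +12.6 and the first reaction's by +1.1 kcal/mol; 11.5 kcal/mol lies between the two steps, and the higher one is the second reaction's.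

One molecule goes in and one structure stands at its saddle point, where C8-O3 breaks and C4-O3 forms.

Of the first reaction's step of +1.1 kcal/mol from enthalpy to free energy (harmonic, 1 atm), translation gives 0.0, rotation 0.0, the vibrations +1.1 kcal/mol.

In the ring closure two molecules are one structure at the saddle point, and C10-O13 and C9-O1 are the bonds that form.

The second reaction's step from enthalpy to free energy (harmonic, 1 atm), +12.6 kcal/mol, by its parts: +10.5 from translation, +4.3 from rotation, -2.2 kcal/mol from vibrations.

Across the shift and the ring closure, translation and rotation, the motion of whole molecules, move the second reaction's barrier by +14.8 and the first reaction's by 0.0 kcal/mol: in the second reaction the vibrations give back a part of what the lost motion costs.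

Here the ring closure takes in two molecules and the shift one, and the step from enthalpy to free energy is the higher for the reaction from two molecules, as in 100 of 100 pairs of this kind.

At the saddle point the two partners are one structure: what were free motions of two whole molecules are vibrations of one; that costs entropy, and so free energy at 298.15 K.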